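Let's begin at the reactant end of the path, and I want you to keep your eye on the drawing: `C/[N:8]=[CH:1]/C.[H]/N=[CH:5]\[NH:6]O>>[H]/N=[CH:5]\[N:8](C)[CH:1](C)[NH:6]O`. Take the left side one molecule at a time. In `C/[CH:1]=[N:8]/C`, C1 and N8 share a double bond, and each of these two atoms carries a methyl group. In `[H]/N=[CH:5]\[NH:6]O`, C5 holds a hydrogen, a doubly bonded nitrogen with its own hydrogen, and a single bond to N6, and N6 carries a hydrogen and a hydroxyl group. Now go to the right side, `[H]/N=[CH:5]\[N:8](C)[CH:1](C)[NH:6]O`: C5 sits on N8, N6 sits on C1, and C5 and N6 have parted company. So you can count the changes yourself. Two bonds form, C1-N6 and N8-C5. One bond breaks, N6-C5. And C1-N8 drops to a single bond. In the transition state, C1, N6, C5 and N8 form a ring of four atoms.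

Before we walk along the path, you need two conventions: what follows is electronic energy at B3LYP-D3(BJ)/def2-SVP in the gas phase wherever nothing else is named, with each barrier counted from the complex of the two partners. Also, bond orders are Wiberg bond orders in the IAO basis and charges are IAO charges. Now put your finger on three bonds, C1-N6, N8-C5 and N6-C5. 1% into the stretch of the path in which the bonds change, the electronic energy at B3LYP-D3(BJ)/def2-SVP in the gas phase stands at 17.8 kcal/mol above the complex of the two partners; C1-N6 is 2.34 Å long (bond order 0.06), N8-C5 is 2.60 Å long (0.02), N6-C5 is 1.42 Å long (1.03).

Where does the transition state lie? The transition state comes at 47% of the stretch of the path in which the bonds change, and judged by how far the bond changes have come, the transition state is central. How high is that pass? The calculation gives a barrier in electronic energy above the complex of the two partners at B3LYP-D3(BJ)/def2-SVP in the gas phase that comes to 48.6 kcal/mol. Right beside it stands a barrier in electronic energy above the complex of the two partners at ωB97M-V/def2-TZVP//B3LYP-D3(BJ)/def2-SVP in the gas phase that comes to 48.5 kcal/mol. The path runs in one stage.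

Do the bonds change together or one after the other? Along the path C1-N6 changes before N8-C5, and along the path N6-C5 lags behind C1-N6. And which new bond has come further at the transition state, and how does C1-N6 stand against N6-C5? At the transition state, N8-C5 is less advanced than C1-N6, and C1-N6 is further along than N6-C5 at the transition state.

Now go back to your three bonds, C1-N6, N8-C5 and N6-C5, and read them once more. 51% into the stretch of the path in which the bonds change, the electronic energy at B3LYP-D3(BJ)/def2-SVP in the gas phase stands at 48.3 kcal/mol above the complex of the two partners; C1-N6 is 1.59 Å long (bond order 0.78), N8-C5 is 1.92 Å long (0.46), N6-C5 is 1.60 Å long (0.73). In the calculation, at 51% of that stretch the path is not yet at its end: the energy there lies 64.8 kcal/mol above the minimum at the product end of the path. The computed balance of the step is a reaction energy of -16.5 kcal/mol in electronic energy between the minima at the two ends of the path at B3LYP-D3(BJ)/def2-SVP in the gas phase.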